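`O=[C:9]=[CH:5]Br.N#Cc1cccc([CH:2]=[O:6])c1>>N#Cc1cccc([C@@H:2]2[C@H:5](Br)[C:9](=O)[O:6]2)c1`

`O=[C:9]=[CH:5]Br.FC(F)[CH:2]=[O:6]>>O=[C:9]1[C@H:5](Br)[C@H:2](C(F)F)[O:6]1`

The two reactions shown share their class: either one, taken from left to right as drawn, is a [2+2] cycloaddition of a ketene with a carbonyl compound to a beta-lactone.

Common to both reactions is the left-hand molecule bromoketene: C9 carries a terminal oxygen and is doubly bonded to C5, and C5 carries the bromine and a hydrogen. The second left-hand molecule is, in each case, an aldehyde, with its carbon C2 doubly bonded to its oxygen O6. The right-hand side of each reaction is one molecule, a beta-lactone, whose ring has four members. The atoms of that ring are, in order, C2, C5, C9 and O6. The right-hand side has two new bonds, C5-C2 and C9-O6. The double bonds C5-C9 and C2-O6 of the left-hand side are gone: each drops to a single bond. In the products as drawn, C2 and C5 are stereocentres. The one group that is changed stands on C2: a 3-cyanophenyl group in the 3-cyanophenyl member, a difluoromethyl group in the difluoromethyl member. On the left-hand side it sits on the aldehyde carbon C2; on the right-hand side it sits on the ring carbon C2, whose ring neighbours are O6 and C5. In the 3-cyanophenyl member, the cyano group stands on the meta carbon of the benzene ring, away from the atoms whose bonds change. In the difluoromethyl member, both fluorine atoms stand on the carbon bonded to C2.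

Only the kind of energy changes; level and medium stay B3LYP-D3(BJ)/def2-SVP and the gas phase; lower means further towards the negative; at 1.0 kcal/mol or less apart, two reaction energies are too close to call; a reaction energy is, for both members, the difference between the separate, relaxed molecules of the two sides, left-hand side subtracted from right-hand side; the structures of reactants and products were optimised once, at B3LYP-D3(BJ)/def2-SVP, and their harmonic frequencies come from that level too; the conditions behind a free energy are an ideal gas at 1 atm for each molecule, and 298.15 K; where two molecules become one, the free motion of two is traded for vibration in one, and the entropy so lost puts the reaction energy in free energy above the electronic one.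

For the reaction energy in electronic energy the calculation returns -31.6 kcal/mol for the 3-cyanophenyl member and -38.9 kcal/mol for the difluoromethyl member: the difluoromethyl member is lower in reaction energy by 7.3 kcal/mol.

In free energy the 3-cyanophenyl member shows a reaction energy of -14.7 kcal/mol, the difluoromethyl member one of -20.7 kcal/mol; the two differ by 6.0 kcal/mol, with the difluoromethyl member the lower.

Run the difluoromethyl member's reaction forwards and the 3-cyanophenyl member's backwards, on paper: the energy of that exchange is the difluoromethyl member's reaction energy less the 3-cyanophenyl member's.

From electronic energy to free energy, +16.9 kcal/mol is the shift of the 3-cyanophenyl member's reaction energy and +18.2 kcal/mol that of the difluoromethyl member's; with its sign, the difference is -7.3 kcal/mol before and -6.0 kcal/mol after the change, 1.3 kcal/mol apart.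

Within the class (461 counted pairs from 357 reactions), the median shift of a reaction energy is 18.1 kcal/mol in size, the median change of a difference 0.3 kcal/mol; eight in ten differences change by 0.7 kcal/mol or less; 393 pairs can be ranked in electronic energy, and in free energy the ranking is unchanged in 378, reversed in none and lost, as too close, in 15; that count includes this pair.

On a further pair from this class, take the difference in free energy to be its value in electronic energy: within 0.7 kcal/mol of that value eight times out of ten; the lower member stays the lower in 378 of 393 pairs that can be ranked; one reaction energy alone shifts by 18.1 kcal/mol in the median, at least double the 0.3 kcal/mol of a difference; whether the harmonic treatment is right in itself, these counts do not say.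

The rule, applied to this pair, misses by 1.3 kcal/mol, outside the 0.7 kcal/mol allowed; the ranking is the same both times: the difluoromethyl member lies lower in electronic energy and in free energy.

How often such an estimate holds was counted on some computed cases of the class; for further cases it may hold less often.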